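Exam question: what happens, bond by bond, when `[BH3-][NH2+]CC(=O)OC` reacts with `CCCC=O`, and how high is the barrier?

At the reactant end of the path every bond stands as drawn on the left of this scheme: `COC(=O)C[NH2+:9][BH3-:3].CCC[CH:5]=[O:1]>>COC(=O)C[NH:9][BH2:3].CCC[CH2:5][OH:1]`. As drawn, from left to right, this step is a transfer of two hydrogens from an amine borane to a carbonyl group.

On the left, N9 bears a formal positive charge and B3 a formal negative one, and these two atoms are joined to each other. N9 carries H9, a second hydrogen and the methylene group that leads to the ester group. B3 carries H3 and two further hydrogens. In the second molecule, C5 carries one hydrogen and a propyl chain and is doubly bonded to O1. On the right, the former H9 is bonded to O1 and the former H3 is bonded to C5, which gives the alcohol `CCC[CH2:5][OH:1]`, while N9 and B3, now free of formal charges, remain joined in `[BH2:3][NH:9]CC(=O)OC`. Two bonds must therefore form, H9-O1 and H3-C5, and two must break, H9-N9 and B3-H3. In the same step, C5-O1 drops to a single bond. The two hydrogens come from neighbouring atoms, N9 and B3, and end on neighbouring atoms, O1 and C5.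

Now the path itself, as the calculation gives it. The level is B3LYP-D3(BJ)/def2-SVP in the gas phase, the energies are given in electronic energy and a barrier is counted from the complex of the two partners, unless something else is named. Bond orders are Wiberg bond orders in the IAO basis and charges are IAO charges.

Turning to H9 and H3, the two hydrogens that change partners, at 4% of the stretch of the path in which the bonds change, the electronic energy at B3LYP-D3(BJ)/def2-SVP in the gas phase is 4.8 kcal/mol above the complex of the two partners, with H9-O1 at 1.71 Å (bond order 0.09), H3-C5 at 2.01 Å (0.07), H9-N9 at 1.04 Å (0.80), B3-H3 at 1.23 Å (0.90).

Where along the way does the transition state lie? The transition state is reached at 39% of the stretch of the path in which the bonds change. What are the lengths of H9-O1, H3-C5, H9-N9 and B3-H3 there? At 39% of the stretch of the path in which the bonds change, the electronic energy at B3LYP-D3(BJ)/def2-SVP in the gas phase is 11.5 kcal/mol above the complex of the two partners, with H9-O1 at 1.33 Å (bond order 0.32), H3-C5 at 1.39 Å (0.43), H9-N9 at 1.16 Å (0.57), B3-H3 at 1.37 Å (0.51).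

How high is that saddle point? The climb comes out as an 11.5 kcal/mol barrier above the complex of the two partners, in electronic energy at B3LYP-D3(BJ)/def2-SVP in the gas phase. Beside it stands a 16.0 kcal/mol barrier above the complex of the two partners, in electronic energy at ωB97M-V/def2-TZVP//B3LYP-D3(BJ)/def2-SVP in the gas phase.

How far have the four changing bonds come at the saddle point? At the transition state the four forming and breaking bonds stand, on average, at 39% of their change in bond order; under 40% counts as early and over 60% as late, so it is early; the per cent of the stretch measures something else, the place on the way. The path has a single stage.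

Turning then to O1 and C5, the new partners of H9 and H3, at 96% of the stretch of the path in which the bonds change, the electronic energy at B3LYP-D3(BJ)/def2-SVP in the gas phase is 10.0 kcal/mol below the complex of the two partners, with H9-O1 at 0.97 Å (bond order 0.81), H3-C5 at 1.11 Å (0.89), H9-N9 at 1.94 Å (0.06), B3-H3 at 1.98 Å (0.06).

The point at 96% of that stretch is not the path's end: its energy stands 7.3 kcal/mol above the minimum at the product end of the path. The calculation gives a reaction energy of -17.3 kcal/mol between the minima at the two ends of the path, in electronic energy at B3LYP-D3(BJ)/def2-SVP in the gas phase.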